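Look at the reactant `CC/[CH:5]=[CH:4]\[O:2][CH2:1]/[CH:9]=[CH:7]/C` as it is drawn, and start with what sits on the reacting atoms. O2 is an ether oxygen. On one side it is bonded to C4, which is doubly bonded to C5, and C5 carries an ethyl group. On the other side it is bonded to the methylene carbon C1, which is joined to C9, and C9 is doubly bonded to C7, which carries a methyl group. Now look at the product `CC[C@@H:5]([C@@H:7](C)[CH:9]=[CH2:1])[CH:4]=[O:2]`. What must happen? C5-C7 forms and O2-C1 breaks. C4-O2 rises to a double bond and C1-C9 rises to a double bond, while C5-C4 drops to a single bond and C9-C7 drops to a single bond. The reacting atoms form a ring of six atoms at the transition state, and its shape is a chair.

What would you say from the structures alone? A forecaster who saw no number reasoned as follows. The forecaster noted that no activating group sits on either end, so it expected a barrier typical of plain alkyl-substituted ethers of this kind. It reasoned that the alkyl groups on the two carbons that join should add something to that barrier. The forecaster thought that the carbonyl group growing at C4 and O2 would ease the loosening of the ether bond, so that O2-C1 should change before C5-C7. It reasoned that the alkyl groups would delay the carbon-carbon bond further. The forecaster judged the energy released to be moderate and the changes to be spread over the ring, so the transition state should be central. It expected a smooth passage in one stage.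

Now walk along the path with me. Two conventions before we start: the level is B3LYP-D3(BJ)/def2-SVP in the gas phase and the energies are given in electronic energy, unless something else is named; a barrier is counted from the minimum at the reactant end of the path. Also, by bond order is meant the Wiberg bond order in the IAO basis.

Where do the two ends of the ring stand at the top of the path? Keep your eye on the gap between C5 and C7 and on the ether bond: 40% into the stretch of the path in which the bonds change, the electronic energy at B3LYP-D3(BJ)/def2-SVP in the gas phase stands at 25.7 kcal/mol above the minimum at the reactant end of the path; C5-C7 is 2.42 Å long (bond order 0.28), O2-C1 is 1.99 Å long (0.39). For the climb itself the calculation gives a barrier of 25.7 kcal/mol in electronic energy above the minimum at the reactant end of the path at B3LYP-D3(BJ)/def2-SVP in the gas phase. Beside it, on the same geometries, stands a barrier of 31.4 kcal/mol in electronic energy above the minimum at the reactant end of the path at ωB97M-V/def2-TZVP//B3LYP-D3(BJ)/def2-SVP in the gas phase. On the height, the blind forecast of 28.0 kcal/mol for the barrier in electronic energy above the minimum at the reactant end of the path at B3LYP-D3(BJ)/def2-SVP in the gas phase lies 2.3 kcal/mol over the calculated value.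

And the place of that top on the path? The blind forecast that the transition state would be central holds: judged by how far the bond changes have come, the transition state is central.

Which of the two bonds moves when? As for the sequence, the forecast that O2-C1 would change before C5-C7 along the path holds: along the path O2-C1 changes before C5-C7.

Now go to the product end and look at the same two distances again, with the aldehyde and the terminal alkene nearly in place. There, 98% into the stretch of the path in which the bonds change, the electronic energy at B3LYP-D3(BJ)/def2-SVP in the gas phase stands at 1.5 kcal/mol below the minimum at the reactant end of the path; C5-C7 is 1.69 Å long (bond order 0.87), O2-C1 is 2.51 Å long (0.03).

Is there any stop on the way between these two points? The blind forecast that the path would run in one stage holds: the path runs in one stage.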